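`[H]/N=[C:5](/[C:2]#[N:7])[O:9][CH:3]=O`

A: Start with the bonds. C2-H3 forms and C3-H3 breaks, so the formyl hydrogen H3 passes from C3 to the cyano carbon C2. C5-N7 forms and C5-O9 breaks. In the reactant `[H]/N=[C:5](/[C:2]#[N:7])[O:9][CH:3]=O` the imine carbon C5 carries both the cyano group and the formate oxygen O9.

B: What is left once those four changes are made?

A: Two fragments. N7 is now joined to C5 and to C2, and C2 was already joined to C5, so a three-membered ring closes: `[H]/N=[c:5]1/[n:7][cH:2]1`. O9 leaves with C3 as `O=[C:3]=[O:9]`, where O9-C3 rises to a double bond, while in the ring C2-N7 drops from a triple to a double bond.

B: And the atoms that take part at the saddle point?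

A: H3, C2, N7, C5, O9 and C3. At the saddle point the reacting atoms form a ring of six atoms. The saddle point and the minima on both sides of it were optimised at B3LYP-D3(BJ)/def2-SVP. The other two levels are single points on those structures.

B: Then the open questions are these. How high is the climb? How much does the number move when the level changes, and which way?

A: A convention before any number: energies are given in electronic energy at B3LYP-D3(BJ)/def2-SVP in the gas phase, unless something else is named, and a barrier is counted from the minimum at the reactant end of the path.

B: Shifts before barriers, please, one level after the other.

A: For the one single-point level, going from B3LYP-D3(BJ)/def2-SVP to M06-2X/def2-TZVP//B3LYP-D3(BJ)/def2-SVP, in electronic energy in the gas phase, raises the barrier, counted from the minimum at the reactant end of the path, by 11.8 kcal/mol.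

B: And the other one?

A: There, going from B3LYP-D3(BJ)/def2-SVP to ωB97M-V/def2-TZVP//B3LYP-D3(BJ)/def2-SVP, in electronic energy in the gas phase, raises the barrier, counted from the minimum at the reactant end of the path, by 10.3 kcal/mol.

B: Now the barriers themselves, in the same order of levels.

A: The calculation gives them side by side: keeping the structures of the saddle point and of the minima on both sides as B3LYP-D3(BJ)/def2-SVP gave them, the barrier in electronic energy above the minimum at the reactant end of the path in the gas phase is 62.6 kcal/mol at B3LYP-D3(BJ)/def2-SVP, 74.4 kcal/mol at M06-2X/def2-TZVP and 72.9 kcal/mol at ωB97M-V/def2-TZVP.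

B: Where does the product end of the path lie?

A: For the geometry's own level the calculation gives a reaction energy of 18.4 kcal/mol in electronic energy between the minima at the two ends of the path at B3LYP-D3(BJ)/def2-SVP in the gas phase.

B: And the two single-point levels?

A: The calculation gives a reaction energy of 15.7 kcal/mol in electronic energy between the minima at the two ends of the path at M06-2X/def2-TZVP//B3LYP-D3(BJ)/def2-SVP in the gas phase, and then a reaction energy of 16.7 kcal/mol in electronic energy between the minima at the two ends of the path at ωB97M-V/def2-TZVP//B3LYP-D3(BJ)/def2-SVP in the gas phase.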